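In `CC(C)O[C@H:9]1[CH:8]=[CH:7][CH2:1][S:3]1(=O)=O>>CC(C)O/[CH:9]=[CH:8]\[CH:7]=[CH2:1].O=[S:3]=O`, an isopropoxy group sits on C9, one of the two ring carbons bonded to S3, and a single hydrogen completes the substitution at that carbon. The step drawn here, read from left to right, is a cheletropic loss of sulfur dioxide from a 3-sulfolene to a diene.

The reactant, `CC(C)O[C@H:9]1[CH:8]=[CH:7][CH2:1][S:3]1(=O)=O`, contains a ring of five atoms, running S3, C9, C8, C7, C1, with S3 bonded to both ends of the carbon chain. The sulfur bears two oxygens, each drawn doubly bonded, and no other group. C9 carries the ring's one substituent and is the one stereocentre of the molecule as drawn. C8 and C7 each bear one hydrogen and are joined by the ring's double bond. C1, the other carbon on sulfur, is a methylene group with two hydrogens and no substituent, so the two carbons attached to S3 are unlike as drawn: one bears an ether oxygen and the other bears hydrogens alone.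

Two bonds break in this step, C9-S3 and C1-S3, and S3 departs with both of its oxygens as sulfur dioxide, `O=S=O`. The four carbons remain linked in an unbroken chain. Within that chain, C9-C8 rises to a double bond, C7-C1 rises to a double bond, and C8-C7 drops to a single bond. The product, `[CH2:1]=[CH:7]/[CH:8]=[CH:9]\OC(C)C`, is an open-chain diene: C9 now bears the isopropoxy group and one hydrogen on a double bond and is no longer a stereocentre, C1 is a terminal methylene, and the isopropoxy group and C7 stand cis across C9-C8 as drawn.

Geometries from B3LYP-D3(BJ)/def2-SVP; on them electronic energies in the gas phase, barriers from the reactant at its lowest located minimum. This step's barrier is 13.8 kcal/mol at B3LYP-D3(BJ)/def2-SVP and 18.4 kcal/mol at B3LYP-D3(BJ)/def2-TZVP: it moves by +4.6 kcal/mol. In its class, 477 steps computed alike, the same change comes to +5.2 kcal/mol in the median and to between +3.7 kcal/mol and +6.3 kcal/mol in eight of ten: this step lies inside that span. In eight of ten or more of these steps the class's median, added to the barrier at B3LYP-D3(BJ)/def2-SVP, gave the barrier at B3LYP-D3(BJ)/def2-TZVP to within 1.5 kcal/mol: on a next step of the class computed alike allow for that much. Held against this step: the sum, 19.0 kcal/mol, lies 0.6 kcal/mol from the barrier at B3LYP-D3(BJ)/def2-TZVP, 18.4 kcal/mol: inside the allowance. This step's barrier is better taken from ωB97M-V/def2-TZVP, which on the same geometries gives 26.5 kcal/mol.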